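Do the two new bonds of this ring grow at one pace, or does one of them come first? The drawn structures are the place to start: `CC(C)/[CH:3]=[S+:4]/[O-:6].OC[C:8]#[CH:7]>>CC(C)[C@@H:3]1[S:4][O:6][C:8](CO)=[CH:7]1`. As drawn, from left to right, this step is a 1,3-dipolar cycloaddition of a sulfine (a thiocarbonyl oxide) to an alkyne. This sulfine has two forms, and this step starts from the one with the larger group on carbon across from the oxygen; its barrier and reaction energy count from that form alone. To fix the names, partner A is `CC(C)/[CH:3]=[S+:4]/[O-:6]`, which bears C3, S4 and O6, and partner B is `[CH:7]#[C:8]CO`, which bears C7 and C8.

What can be read off the drawing? C3 carries an isopropyl group and one hydrogen and is double-bonded to S4, which holds the formal positive charge. O6, on S4, holds the formal negative charge. In the other molecule, C7 is the alkyne carbon with the hydrogen, and C8 bears the hydroxymethyl group. Two bonds form, C3-C7 and O6-C8, and the product is a five-membered ring of C3, S4, O6, C8 and C7. C3-S4 drops to a single bond, and the C7-C8 triple bond ends as a double bond.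

The drawing leaves the timing open, and a sceptic has to ask for each new bond in turn: how long is it at the saddle point? The optimised structure, with a single imaginary frequency of 431i cm-1, has 2.01 Å for C3-C7 and 2.53 Å for O6-C8 at the transition state. Against these stand C3-C7 measuring 1.51 Å at the product end of the path and O6-C8 measuring 1.37 Å.

How much bonding do those distances carry? By bond order is meant the Wiberg bond order in the IAO basis, by charge the IAO charge, at B3LYP-D3(BJ)/def2-SVP. The bond order of C3-C7 at the transition state, 0.45, is larger than that of O6-C8, 0.19. In terms of progress, C3-C7 has covered 44% of the way to its product bond order at the transition state, and O6-C8 has covered 18% of the way to its product bond order. What of the sequence along the path? Along the path C3-C7 changes before O6-C8, and the path runs in one stage. And the motion across the saddle point? Of the stretching of the two forming bonds in the imaginary mode, C3-C7 makes up 87%.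

The bonds already in place need checking too, and the calculation has a C3-S4 bond order of 1.28 at the transition state and a C7-C8 bond order of 2.44. Where between reactant and product does this point lie? The two forming bonds have made 31% of their change in bond order on average, and the transition state is early.

Which partner gives up electrons on the way there? The gap from the HOMO of partner A to the LUMO of partner B at B3LYP-D3(BJ)/def2-SVP, 7.1 eV, is larger than the gap from the HOMO of partner B to the LUMO of partner A at B3LYP-D3(BJ)/def2-SVP, 5.5 eV. In the charges, partner B has given up 0.06 e of charge at the transition state.

Only now comes the question of height. Energies are given in electronic energy at B3LYP-D3(BJ)/def2-TZVP//B3LYP-D3(BJ)/def2-SVP in the gas phase and a barrier is counted from the complex of the two partners, unless something else is named. The climb to the saddle point comes out as a 20.6 kcal/mol barrier above the complex of the two partners, in electronic energy at B3LYP-D3(BJ)/def2-TZVP//B3LYP-D3(BJ)/def2-SVP in the gas phase. And where does the step end? Closing the ring carries a reaction energy that comes to -41.0 kcal/mol between the minima at the two ends of the path, in electronic energy at B3LYP-D3(BJ)/def2-TZVP//B3LYP-D3(BJ)/def2-SVP in the gas phase.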